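How far along its path does the saddle point of this step lie, and where does that put it among the steps of its class?

Let us begin at the reactant end of the path, before any bond has started to change, and read the two molecules as they are drawn. The reaction, with its reacting atoms labelled, is `[CH3:3][OH:5].N#Cc1cccc([N:9]=[CH2:1])c1>>[CH2:3]=[O:5].N#Cc1cccc([NH:9][CH3:1])c1`. As drawn, from left to right, this step is an uncatalysed transfer of two hydrogens from an alcohol to an imine.

Take the alcohol: it is methanol, `[CH3:3][OH:5]`. Its one carbon, C3, carries O5 and three hydrogens, and one of those three is the named H3. The other two hydrogens on C3 carry no label and stay on that carbon through the whole step. O5 is bonded to C3 and to H5.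

The partner is the imine `N#Cc1cccc([N:9]=[CH2:1])c1`. C1 is a methylene end, bonded to two hydrogens and joined by a double bond to N9. N9 stands directly on a benzene ring, a ring of six carbons, and that ring carries a cyano group in the position meta to N9. The aryl ring on N9 is therefore the one group attached to a reacting atom of the imine, while C1 carries hydrogens alone. The cyano group is attached to no reacting atom, and it and the ring are drawn the same on both sides of the reaction.

Now the bonds. Two bonds form: H3-C1 and H5-N9. Two bonds break: H3-C3 and O5-H5. So one hydrogen passes from carbon to carbon, H3 from C3 to C1, and the other passes from oxygen to nitrogen, H5 from O5 to N9. In the same step, C3-O5 rises to a double bond and C1-N9 drops to a single bond.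

At the product end of the path stand formaldehyde, `[CH2:3]=[O:5]`, and the secondary amine `N#Cc1cccc([NH:9][CH3:1])c1`. C3 now carries its two unnamed hydrogens and a double bond to O5. N9 carries the former H5, the aryl ring and C1, and C1 has become a methyl group, with the former H3 as its third hydrogen.

At B3LYP-D3(BJ)/def2-SVP in the gas phase: electronic energies, counted from the complex of the two partners; a bond's progress is the share made of its change in Wiberg bond order between the path's two ends. This step's barrier is 28.8 kcal/mol and its reaction energy -7.0 kcal/mol. The saddle point in numbers: H3-C1 1.50 Å (bond order 0.35), H5-N9 1.17 Å (bond order 0.56), H3-C3 1.28 Å (bond order 0.58) and O5-H5 1.31 Å (bond order 0.33). There the four forming and breaking bonds have come 50% of their way on the mean; in its class, 92 steps computed alike, the median is 51% and eight of ten lie between 49% and 56%: this step lies at the lower edge of that span, within a point of its end. Halved at the median of their reaction energies, +4.0 kcal/mol, these steps show a median of 50% at the saddle points of the half with the lower reaction energies and of 54% in the other half: in this class the bonds have come less far at the saddle points of the steps with the lower reaction energies; this step is of the half with the lower reaction energies. Beside two other classes computed alike, from the most downhill on, each with its median reaction energy and the median of how far the bonds have come at its saddle points: 247 steps of the kind a retro-Diels-Alder loss of carbon dioxide from the bicyclic adduct of a 2-pyrone and an alkyne: -53.1 kcal/mol, 39%; 32 steps of the kind a 1,3-dipolar cycloaddition of a nitrone to a thiocarbonyl group: -15.2 kcal/mol, 34%; this step's own class, 92 steps: +4.0 kcal/mol, 51%. On a next step of this step's class allow for 5 points to either side of the class's median: eight of ten or more of its steps lie within that; less far the lower that next step's reaction energy.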